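`[C-:2]#[O+:3].[H]/N=[C:8](\C(N)N)[NH2:7]`

What sits at the reacting atoms? C8 is the amidine carbon of the larger molecule: it bears a double bond to an imine nitrogen, a single bond to the amino nitrogen N7, which carries two hydrogens, and a diaminomethyl group, a carbon with two amino groups and one hydrogen. C2 is the carbon of carbon monoxide, triple-bonded to O3, with the formal negative charge on C2 and the formal positive charge on O3. The reaction as drawn is `[C-:2]#[O+:3].[H]/N=[C:8](\C(N)N)[NH2:7]>>[H]/N=[C:8](\C(N)N)[C:2](=[O:3])[NH2:7]`

The class of this step gathers steps that start from two molecules, drawn from a public data set and recomputed alike, in each of which, as here, a carbon-carbon bond forms, a carbon-nitrogen bond forms, a carbon-nitrogen bond breaks and a carbon-oxygen triple bond becomes a double bond. The sorting looks at the changing bonds and at which of them share an atom, at nothing beyond in the molecules; the members hold up to 10 non-hydrogen atoms.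

Which bonds change? The amino nitrogen N7 leaves C8 for C2: C8-N7 breaks and C2-N7 forms, and C2-C8 forms in the same step. C2-O3 becomes a double bond. At the saddle point C2, C8 and N7 form a three-membered ring, and O3 lies outside it.

What is new in the product? C8 now bears a primary amide group, attached through C2, in the place of its amino group. C2 bears O3, N7 and C8, and carries no formal charge.

Barriers from the separated molecules, in electronic energy, in the gas phase, on geometries optimised at B3LYP-D3(BJ)/def2-SVP.

This step's barrier reads 76.2 kcal/mol at M06-2X/def2-TZVP and 77.5 kcal/mol at ωB97M-V/def2-TZVP, a move by +1.3 kcal/mol. Its class, 68 steps computed alike, has a median of +0.5 kcal/mol for that change, with eight of ten from -0.4 kcal/mol to +1.3 kcal/mol: this step lies at the upper edge of that span. A small median move, +0.5 kcal/mol: the allowance is what to mind; the barrier at ωB97M-V/def2-TZVP of a next step computed alike is estimated by its barrier at M06-2X/def2-TZVP with the class's median added, give or take 0.9 kcal/mol: of the steps counted, eight of ten or more bear that out. This step's own two misses: 1.3 kcal/mol with nothing added, 0.8 kcal/mol with the median added (76.7 kcal/mol against 77.5 kcal/mol); the second is within the allowance. This step is one of the 68 steps counted.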